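`O=[S:8]1(=O)[CH2:9][CH:2]=[C:7](c2ccncc2)[CH2:3]1`

A pyridine ring sits on C7, joined through the ring carbon opposite its nitrogen, and two oxygen atoms sit on S8, in the reaction `O=[S:8]1(=O)[CH2:9][CH:2]=[C:7](c2ccncc2)[CH2:3]1>>O=[S:8]=O.c1cc([C:7]([CH:2]=[CH2:9])=[CH2:3])ccn1`.

The step drawn here, read from left to right, is a cheletropic loss of sulfur dioxide from a 3-sulfolene to a diene.

The reactant `O=[S:8]1(=O)[CH2:9][CH:2]=[C:7](c2ccncc2)[CH2:3]1` is a five-membered ring of S8, C9, C2, C7 and C3, with sulfur as its one heteroatom. S8 bears the two oxygens and is bonded to two methylene carbons, C9 and C3. C9 carries two hydrogens and is bonded to C2, which carries one hydrogen and forms one end of the ring's double bond. C7 is the other end of that double bond; it carries no hydrogen and is bonded to C3 and to the pyridine ring. The two methylene groups differ in their neighbours: C9 stands next to the alkene carbon with a hydrogen, and C3 stands next to the alkene carbon with the pyridine ring. The pyridine nitrogen is bonded to none of the reacting atoms, and the pyridine ring takes part in none of the bond changes.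

Two bonds break in this step, C9-S8 and C3-S8, and none forms as drawn. C9-C2 rises to a double bond, C7-C3 rises to a double bond, and C2-C7 drops to a single bond. The sulfur departs with its two oxygens as sulfur dioxide, `O=S=O`. The organic product `[CH2:9]=[CH:2][C:7](=[CH2:3])c1ccncc1` is an open-chain diene in which C9 and C3 are terminal methylene carbons and C7 still bears the pyridine ring.

Barriers from the reactant at its lowest located minimum, in electronic energy, in the gas phase, on geometries optimised at B3LYP-D3(BJ)/def2-SVP.

Between B3LYP/def2-SVP and B3LYP-D3(BJ)/def2-SVP this step's barrier moves by -0.5 kcal/mol: from 20.3 kcal/mol to 19.8 kcal/mol.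

The class's own record, 477 steps computed alike: a median move of 0.0 kcal/mol, eight of ten from -1.0 kcal/mol to +1.1 kcal/mol: this step lies inside that span.

Between B3LYP/def2-SVP and B3LYP-D3(BJ)/def2-SVP the class's median move is small, 0.0 kcal/mol: on a next step of this class computed alike it is the allowance that counts: 1.1 kcal/mol around the barrier at B3LYP/def2-SVP with the median added, as in eight of ten or more of these steps.

Held against this step: the sum, 20.3 kcal/mol, lies 0.5 kcal/mol from the barrier at B3LYP-D3(BJ)/def2-SVP, 19.8 kcal/mol: inside the allowance. With the geometries unchanged, a better level, ωB97M-V/def2-TZVP, gives this step a barrier of 33.7 kcal/mol.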